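We start at the board with what the drawing demands, `N#Cc1ccc(/[CH:3]=[CH:6]/[CH2:1][Si:8](F)(F)F)cc1>>N#Cc1ccc([C@@H:3]([CH:6]=[CH2:1])[Si:8](F)(F)F)cc1`: Si8-C3 has to form and Si8-C1 has to break.

The step drawn here, read from left to right, is a 1,3-silyl shift of an allylsilane.

Let us read the atoms. In the reactant, Si8 sits on C1, a methylene carbon, and carries three fluorine atoms, which it keeps on both sides of the arrow. C1 is joined to C6, and C6 is double-bonded to C3. C3 bears a benzene ring with a cyano group para to the chain. In the product, Si8 sits on C3, next to that same ring, and C1 is a terminal methylene. On the way, C1-C6 rises to a double bond and C6-C3 drops to a single bond.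

What do the two silicon-carbon distances look like at the saddle point, and how high does that saddle lie? We begin from the ends of the path, where we have Si8-C1 measuring 1.85 Å at the reactant end of the path and Si8-C3 measuring 1.86 Å at the product end of the path. The optimised saddle point has Si8-C3 at 2.19 Å and Si8-C1 at 2.23 Å at the transition state.

To talk about bond change we fix the measure: bond orders are Wiberg bond orders in the IAO basis and charges are IAO charges, at B3LYP-D3(BJ)/def2-SVP. How far has each silicon-carbon bond come at the saddle point? We find an Si8-C3 bond order of 0.32 at the transition state and an Si8-C1 bond order of 0.30. In terms of progress, Si8-C3 stands at 39% of its change in bond order, and Si8-C1 stands at 67% of its change in bond order. Put side by side, at the transition state, Si8-C3 is less advanced than Si8-C1.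

And the carbon chain between them? Its bonds stand at a C1-C6 bond order of 1.33 at the transition state and a C6-C3 bond order of 1.21.

Where does the saddle point lie between the two ends? The two forming and breaking bonds have made 53% of their change in bond order on average, and this is a central transition state. The calculation also reports a synchronicity of 0.74 at the transition state, and along the path the bonds change in one stage.

Does charge shift on the reacting atoms? Si8 holds 1.78 e on Si8 at the reactant end of the path and 1.78 e on Si8 at the transition state. C1 holds -0.58 e on C1 at the reactant end of the path and -0.43 e on C1 at the transition state. C3 holds -0.14 e on C3 at the reactant end of the path and -0.30 e on C3 at the transition state.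

Now the climb itself, and here is our convention: barriers are counted from the minimum at the reactant end of the path; unless something else is named they are given in free energy (harmonic, 1 M), in the gas phase, at ωB97M-V/def2-TZVP//B3LYP-D3(BJ)/def2-SVP. The calculation gives a barrier of 48.3 kcal/mol in free energy (harmonic, 1 M) above the minimum at the reactant end of the path at ωB97M-V/def2-TZVP//B3LYP-D3(BJ)/def2-SVP in the gas phase. Where does the step end? We arrive at a reaction energy of 5.6 kcal/mol in free energy (harmonic, 1 M) between the minima at the two ends of the path at ωB97M-V/def2-TZVP//B3LYP-D3(BJ)/def2-SVP in the gas phase.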